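In `CC(=O)[CH:7]=[N+:6]=[N-:3].CN(C)[C:4]#[N:9]>>CC(=O)[C@@H:7]1[N:6]=[N:3][N:9]=[C:4]1N(C)C`, you have two bonds to make, C7-C4 and N3-N9, and no bond that breaks outright. The step drawn here, read from left to right, is a 1,3-dipolar cycloaddition of a diazo compound to a nitrile. Take the left-hand molecule. What is it? A chain of three atoms, C7, N6 and N3, makes up the diazo group: C7 is double-bonded to N6, N6 is double-bonded to N3, N6 bears the formal plus charge and N3 the formal minus charge. C7 also bears one hydrogen and an acetyl group, and the bonds of that acetyl group stay as drawn. And the partner? It is a nitrile whose carbon, C4, is triple-bonded to N9 and bears a dimethylamino group; N9 is the terminal atom and has no other neighbour. Which end meets which? Read the labels: carbon meets carbon, C7 with C4, and nitrogen meets nitrogen, N3 with N9. Now look at the bonds that stay but change. C7-N6 drops to a single bond. C4-N9 drops to a double bond. What of N6-N3? You see it drawn as a double bond on both sides of the arrow, and the formal charges on N6 and N3 are absent from the product. What is new in the product? A ring of five atoms, C7, N6, N3, N9 and C4, closed by those two new bonds, with three nitrogens in a row. C7 now bears the hydrogen, the acetyl group, N6 and C4, and is drawn as a stereocentre, while C4 bears the dimethylamino group beside its double bond to N9. The geometries come from B3LYP-D3(BJ)/def2-SVP; the barriers, electronic energies in the gas phase, count from the separated molecules. At M06-2X/def2-TZVP this step's barrier is 26.4 kcal/mol, at ωB97M-V/def2-TZVP 23.7 kcal/mol: a move by -2.7 kcal/mol. The class's own record, 47 steps computed alike: a median move of -1.8 kcal/mol, eight of ten from -2.9 kcal/mol to -1.0 kcal/mol: this step lies inside that span. The barrier at M06-2X/def2-TZVP with the class's median added came within 1.1 kcal/mol of the barrier at ωB97M-V/def2-TZVP in eight of ten or more of these steps: allow for as much on a next step of the class. For this step too the sum came within the allowance: 24.6 kcal/mol, 0.9 kcal/mol from its barrier at ωB97M-V/def2-TZVP; with nothing added the two barriers lie 2.7 kcal/mol apart; this step is itself among the 47 steps counted.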